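At the saddle point of this step, how much bond has the reacting carbon made to oxygen, how much does it keep to bromine, and how high does that point lie? The reaction as drawn is `C1CCCCC1[C@H]1Cc2cc(c(c(Cl)c2C1=O)Cl)OC[C:5]([O-:9])=O.C=C[CH2:7][Br:1]>>[CH2:7](C=C)[O:9][C:5](=O)COc1cc2c(c(Cl)c1Cl)C(=O)[C@@H](C1CCCCC1)C2.[Br-:1]`. As drawn, the step is a substitution of halide by a carboxylate.

Read from the structures, O9 is one of the two oxygens on C5 and bears the formal negative charge of the substrate. C5 also carries a methylene group, and that methylene is joined through an ether oxygen to a benzene ring bearing two chlorines. The five-membered ring fused to the benzene ring holds a ketone and bears the cyclohexyl group. In the other partner, C7 is a methylene carbon that carries Br1 and is bonded to a vinyl group. One bond forms, O9-C7, and one breaks, C7-Br1. In the product O9 links C5 to the allyl group, so the carboxylate has become an ester. C5-O9 is drawn single on both sides, which leaves open what bond order it carries at the saddle point.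

How long are the two reacting bonds? The allyl bromide has a C7-Br1 length of 1.98 Å at the reactant end of the path. Next comes O9-C7 at 2.06 Å and C7-Br1 at 2.48 Å in the transition structure, alongside O9-C7-Br1 at 166° at the saddle. In the ester, the computed structure shows O9-C7 of length 1.46 Å at the product end of the path.

What bond orders go with those lengths? Throughout, GFN2-xTB gave the Wiberg bond orders and the charges. The computed saddle point carries an O9-C7 bond order of 0.28 in the transition state and a C7-Br1 bond order of 0.49. Beside them stands a C5-O9 bond order of 1.40.

Which partner gives electrons to the other? The substrate has given up charge at the transition state, and the allyl bromide has taken up charge at the saddle point.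

How high does this saddle point lie? A neural network potential named OrbMol v2 provided energies and structures. For the energy, energies are gas-phase free energy (1 atm, 298 K, low modes treated after Grimme), measured from the complex of the two partners, unless said otherwise. The calculation gives this step a barrier of 16.0 kcal/mol. The barrier belongs to a single initial conformer. The potential imitates ωB97M-V/def2-TZVPD.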